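Groups on the reacting atoms, as drawn, in `C[C:5]1=[C:2](C)[C@H:7](c2ccco2)[C:8]1=O>>C[C:5](/[C:2](C)=[CH:7]\c1ccco1)=[C:8]=O`: C5 and C2 each carry a methyl group, C7 carries a hydrogen and a furyl group joined through the carbon next to the furan oxygen, and C8 carries the carbonyl oxygen. As drawn, from left to right, this step is an electrocyclic ring opening of a cyclobutenone to a vinylketene.

The reactant ring has four members. Going round it the order is C5, C2, C7, C8, with C8 closing back onto C5. Its one ring double bond lies between C5 and C2, and each of those two alkene carbons holds a methyl group and two ring neighbours. C7 is the only saturated ring carbon and the one stereocentre of the reactant, drawn with a defined configuration. It stands between the alkene carbon C2 and the carbonyl carbon C8. Note to self: the furan stays out of the list of changes. None of its atoms carries a label, and it is attached to C7 on both sides of the arrow.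

Now the bonds, all among the same four carbons. C8-C7 breaks. C8-C5 rises to a double bond. C2-C7 rises to a double bond. C5-C2 drops to a single bond.

New in the product, `C[C:5](=[C:8]=O)/[C:2](C)=[CH:7]\c1ccco1`, is an open chain ending in a ketene: C8 bears just C5 and its oxygen, each by a double bond. C7 has lost its stereocentre status. It bears its hydrogen and the furyl group, and the drawing places the furyl group on the same side of the new C2-C7 double bond as C5.

On geometries from B3LYP-D3(BJ)/def2-SVP throughout: electronic energies in the gas phase, with barriers from the minimum at the reactant end of the path. The barrier of this step: 26.7 kcal/mol at B3LYP-D3(BJ)/def2-SVP; 25.3 kcal/mol at B3LYP-D3(BJ)/def2-TZVP; the move, -1.4 kcal/mol. Over 91 steps of the class, computed alike, that change has a median of -1.4 kcal/mol; its middle eight tenths run from -1.9 kcal/mol to -1.1 kcal/mol: this step lies inside that span. Add the class's median to a barrier at B3LYP-D3(BJ)/def2-SVP: in eight of ten or more of these steps the sum lay within 0.5 kcal/mol of the barrier at B3LYP-D3(BJ)/def2-TZVP; on a next step of the class allow for as much. On this step itself 26.7 kcal/mol with the median added gives 25.3 kcal/mol, 0.0 kcal/mol from the 25.3 kcal/mol at B3LYP-D3(BJ)/def2-TZVP: within that allowance.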